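The reacting atoms stand in `[c:1]1c(N(C[CH:6]=[CH2:9])C(=O)C)cc(c(c1)Oc1c2c(cccc2)ccc1)Cl>>c1cc(Oc2c(cc3N(C[CH:6][CH2:9][c:1]3c2)C(=O)C)Cl)c2ccccc2c1`. C1 is the aromatic carbon that bears the unpaired electron, and the ring carbon next to it carries the nitrogen. That nitrogen holds an acetyl group and an allyl group, and the double bond of the allyl group joins C6 to C9. C9 is its methylene end, and C6 bears the methylene group tied to the nitrogen. The chlorine and the naphthyloxy group sit on ring carbons that are not neighbours of C1.

The drawing shows an attack of an aryl radical on an allyl group that makes a six-membered ring.

Which bonds change? C9-C1 forms, C9-C6 drops to a single bond, and none is drawn as breaking. In the product the unpaired electron sits on C6.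

How long is the double bond on the reactant side? The allyl group of the drawn radical has C9-C6 of length 1.32 Å at the reactant end.

At the saddle point, how far apart are C9 and C1, and how long is C9-C6? The computation finds a C9-C1 length of 2.33 Å at the saddle point and C9-C6 measuring 1.35 Å at the saddle point.

What do the same bonds look like in the product? The computed structure shows C9-C1 at 1.51 Å at the path's end and C9-C6 measuring 1.49 Å at the end of the path.

How high is the climb to the saddle point? For the energies, gas-phase electronic energy is meant, counted from the minimum at the start of the path. The coordinates and energies were taken from OrbMol v2 (a neural network potential). This step has a barrier that comes to 3.7 kcal/mol. The path started from a single initial conformer.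

Where does the step end? The calculation assigns it a -40.6 kcal/mol reaction energy between the minima at either end. The potential mimics ωB97M-V/def2-TZVPD.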